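`O=C(C(F)(F)F)[CH:8]=[CH2:6].C[C:10](=[O:1])[O:5][OH:2]`

What has to be made and broken among C6, C8, O2, O5, O1 and H2 in `O=C(C(F)(F)F)[CH:8]=[CH2:6].C[C:10](=[O:1])[O:5][OH:2]>>O=C(C(F)(F)F)[C@H:8]1[CH2:6][O:2]1.C[C:10]([OH:1])=[O:5]`?

The step drawn here, read from left to right, is an epoxidation of an alkene by a peracid (the Prilezhaev reaction).

Three bonds form: C6-O2 and C8-O2 at the alkene, and H2-O1 within the atoms of the peracid. Two bonds break: O2-H2 and O2-O5.

Which molecules carry these atoms? The alkene is `[CH2:6]=[CH:8]C(=O)C(F)(F)F`. C6 is its methylene end, joined by the double bond to C8. C8 bears one hydrogen and a ketone carbonyl carbon, and that carbon carries the trifluoromethyl group. The peracid is `C[C:10](=[O:1])[O:5][OH:2]`, peracetic acid. Its C10 bears a methyl group, a double bond to O1 and a single bond to O5. O5 is bonded to O2, and O2 bears H2.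

What becomes of the bonds that survive the step? C6-C8 drops to a single bond. At the other end of the peracid, O5-C10 rises to a double bond and C10-O1 drops to a single bond. The methyl group on C10 has no bond that changes, and neither have the ketone carbonyl and the trifluoromethyl group.

What is new in the products? The epoxide `O=C([C@H:8]1[CH2:6][O:2]1)C(F)(F)F` holds a three-membered ring of C6, C8 and O2. C6 now bears two hydrogens and the ring oxygen, while C8 bears the ring oxygen, one hydrogen and the trifluoroacetyl group, drawn with one configuration. The second product, `C[C:10](=[O:5])[OH:1]`, is acetic acid: its hydroxyl group is O1 with the former H2, and O5 is its carbonyl oxygen.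

Counted from the separated molecules: electronic energies, gas phase, geometries from B3LYP-D3(BJ)/def2-SVP throughout.

From M06-2X/def2-TZVP to ωB97M-V/def2-TZVP this step's barrier goes from 32.0 kcal/mol to 29.3 kcal/mol: by -2.7 kcal/mol.

The class's own record, 149 steps computed alike: a median move of -3.9 kcal/mol, eight of ten from -4.4 kcal/mol to -3.1 kcal/mol: this step lies over the upper end of that span.

In eight of ten or more of these steps the class's median, added to the barrier at M06-2X/def2-TZVP, gave the barrier at ωB97M-V/def2-TZVP to within 0.8 kcal/mol: on a next step of the class computed alike allow for that much.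

Tried on this step: 28.1 kcal/mol expected, 29.3 kcal/mol found at ωB97M-V/def2-TZVP: off by 1.2 kcal/mol, outside the allowance.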